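On seeing `C[C:6]1([CH:1]=[O:2])C[CH2:4]1`, the forecaster thought of an elimination that sheds three fragments from one aldehyde. The drawn structures show what has to change. The formyl carbon C1 sits on the quaternary ring carbon C6 and carries H1 and O2; the neighbouring ring carbon C4 carries H4. On the product side stand `[C-:1]#[O+:2]`, `C[C:6]1=[CH:4]C1` and `[H][H]`. Three bonds break, namely C1-H1, C4-H4 and C6-C1, and one bond, H4-H1, forms. The ring bond C6-C4 rises to a double bond inside the three-membered ring of the hydrocarbon product. At the saddle point the reacting atoms H1, C1, C6, C4 and H4 form a ring of five atoms.

The forecaster reasoned that an elimination which gives up two bonds to hydrogen and one carbon-carbon bond for a single new bond between two hydrogens should have an intrinsically high barrier. It argued that the ring bond to H4 would be stronger than an ordinary one because of its high s character. The forecaster expected the double bond growing inside the small ring to add to the cost. It also pictured an awkward geometry in which C1 would have to lean toward C4. From these points the forecaster concluded that the barrier should lie at the upper end of what aldehydes of this kind show, and it expected the pure functional and the zero-point correction to take only a small amount off. As to geometry, the forecaster pictured H1 as a hydride-like atom that would leave a carbon already turning into carbon monoxide. It reasoned that an energetically costly step should bring H4 and H1 close together at the saddle point, and that the gap should approach the length of the dihydrogen bond. The forecaster expected C1-H1 to be notably stretched from its normal value. With both hydrogens largely assembled into the new molecule, the forecaster judged that the transition state would be late.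

The energies at B97-D3/def2-mSVP are electronic energies with zero-point energy in the gas phase, each side as the set optimised it, the molecules of a side together as one complex: the energies and the saddle point come from the data set of Grambow, Pattanaik and Green, which checked that the motion of the imaginary mode fits the bonds that change and reports no path followed down from the saddle point. Ours, at B3LYP-D3(BJ)/def2-SVP on the set's geometries, are the bond orders (Wiberg, IAO basis), the IAO charges and any energy named at that level.

The new bond between the two hydrogens is the natural place to begin. The optimised saddle point has H4-H1 measuring 0.81 Å at the transition state, to be set beside H4-H1 measuring 0.75 Å in the products' complex. On this contact, the blind forecast of 1.00 Å for H4-H1 at the transition state was 0.19 Å too long. The formyl bond to hydrogen comes next: the calculation gives C1-H1 measuring 1.12 Å in the reactant and C1-H1 measuring 1.98 Å at the transition state. The forecast of 1.50 Å for C1-H1 was 0.48 Å too short. The other bond to hydrogen shows C4-H4 measuring 1.09 Å in the reactant and C4-H4 measuring 1.77 Å at the transition state, and C1-H1 at the transition state, 1.98 Å, is longer than C4-H4, 1.77 Å. The carbon-carbon bond to the formyl group has C6-C1 measuring 1.49 Å in the reactant and C6-C1 measuring 1.94 Å at the transition state.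

Bond orders tell how much of each bond is present in the same picture. The computed values include an H4-H1 bond order of 0.76, a C1-H1 bond order of 0.14 and a C4-H4 bond order of 0.19. For the bond that ties carbon monoxide to the ring, the bond order of C6-C1 at the transition state, 0.46, is larger than that of C4-H4, 0.19. The two bonds that only change their order show a C1-O2 bond order of 2.28 at the transition state and a C6-C4 bond order of 1.43. Expressed as shares of the whole change, H4-H1 has made 77% of its change in bond order, and C6-C1 has made 56% of its change in bond order. On average the four forming and breaking bonds stand at 74% of their change in bond order. Regarding the position of the saddle point, the blind forecast that the transition state would be late holds: the saddle point is late.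

The two hydrogens can also be followed by their charges. H1 carries 0.07 e on H1 in the reactant and 0.00 e on H1 at the transition state. H4 carries 0.14 e on H4 in the reactant and 0.00 e on H4 at the transition state.

The energies remain. Between the two sides the calculation finds a reaction energy of 52.8 kcal/mol. For the back reaction there is a 24.3 kcal/mol reverse barrier above the products' complex. The forward direction has a barrier above the reactant that comes to 77.0 kcal/mol. Against this value, the blind forecast of 93.0 kcal/mol for the barrier was 16.0 kcal/mol too high.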